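`O=[C:9]=[CH:5]F.CCO[CH:2]=[CH2:6]`

A fluorine and one hydrogen sit on C5 of the ketene `O=[C:9]=[CH:5]F`, and C5 is doubly bonded to C9, the carbon that carries the oxygen. An ethoxy group sits on C2 of the alkene `CCO[CH:2]=[CH2:6]`, and the other alkene carbon, C6, is a methylene end. The right-hand side is a single molecule, `CCO[C@H:2]1[C@H:5](F)[C:9](=O)[CH2:6]1`. The step drawn here, read from left to right, is a [2+2] cycloaddition of a ketene with an alkene to a cyclobutanone. Two new carbon-carbon bonds stand on the product side: C5-C2 forms between the fluorine-bearing carbon and the ethoxy-bearing carbon, and C9-C6 forms between the oxygen-bearing carbon and the methylene end. Of the drawn double bonds, C5-C9 drops to a single bond and C6-C2 drops to a single bond. The product's ring has four members, all of them carbon. The drawing gives a set configuration at C2 and at C5, so both are stereocentres.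

Everything here is at B3LYP-D3(BJ)/def2-SVP in the gas phase, the geometries and harmonic frequencies too; both reaction energies are differences between the separate, relaxed molecules of the two sides, product side less reactant side; the class is one in which two molecules become one. This step's reaction energy: -38.3 kcal/mol in electronic energy, -34.7 kcal/mol with zero-point energy; the correction is +3.6 kcal/mol. Every vibration keeps some energy even at absolute zero, its zero-point energy; two molecules end as one, so free motion has turned into further vibrations, and the product side holds more zero-point energy. Whatever the class, over 22,029 computed steps in which two molecules become one, the largest with 28 non-hydrogen atoms, +4.5 kcal/mol is the median correction, and from +3.4 kcal/mol to +5.6 kcal/mol lie four in five; so a step of no known class is estimated by its electronic reaction energy plus 4.5 kcal/mol, with 1.1 kcal/mol as the margin. That margin comes from the classes counted, most of them cycloadditions, and holds less often outside them. Set apart as this class, 85 counted steps show a median correction of +4.1 kcal/mol, with +3.5 kcal/mol to +5.0 kcal/mol for four in five; this step lies inside that range. Knowing the class sharpens the estimate: add 4.1 kcal/mol to the electronic reaction energy of a further step to reach the one with zero-point energy, margin 0.9 kcal/mol (how far that range reaches from its median); the two margins come from how far the corrections scatter; the error of the level itself is in neither. The coarser rule, worked on this step, gives -33.8 kcal/mol where the calculation has -34.7 kcal/mol: 0.9 kcal/mol apart, inside the coarser rule's margin of 1.1 kcal/mol. By the class's median, -38.3 kcal/mol plus 4.1 kcal/mol, the estimate for this step is -34.2 kcal/mol: a gap of 0.5 kcal/mol to the computed -34.7 kcal/mol, inside the class's margin of 0.9 kcal/mol; on this step the class's rule is the closer of the two.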